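The bonds to track in `COC(=O)[C:6]#[N+:8][S-:4].C[C:9](C)=[CH:2]C=O>>COC(=O)[C:6]1=[N:8][S:4][C@H:2](C=O)[C:9]1(C)C` are C6-C9 and S4-C2, which form, and C6-N8 and C9-C2, which each lose one bond as drawn. No bond breaks outright. On the left stands a three-atom chain, C6, N8, S4, with C6 triple-bonded to N8, a formal plus on N8 and a formal minus on S4. Beside it is an alkene with C9 double-bonded to C2. On the right stands one neutral molecule. The step drawn here, read from left to right, is a 1,3-dipolar cycloaddition of a nitrile sulfide to an alkene.

Now the account, atom by atom, for my own later use. The two ends of the chain are C6 and S4, and each picks up one of the two alkene carbons. C6 bonds to C9 and S4 bonds to C2. N8 gains no new partner; it stays between C6 and S4. C6-N8 drops to a double bond and C9-C2 drops to a single bond, in the same step. The formal charges on N8 and S4 are gone in the product, where N8-S4 is drawn as a plain single bond. The product is a five-membered ring holding one sulfur, one nitrogen and three carbons.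

What sits on the reacting atoms matters for reading this one correctly, so here is the inventory. C6 carries a methyl ester group, attached through the ester carbonyl carbon, and it keeps that group throughout. S4 and N8 carry no substituents at all. C9 carries two methyl groups and no hydrogen, and in the product it is a quaternary carbon bonded to those two methyls, C6 and C2. C2 carries one hydrogen and a formyl group, which puts an aldehyde carbonyl right next to the alkene. In the product C2 is a stereocentre, drawn as one configuration, with hydrogen, the formyl group, S4 and C9 around it. The ester on C6 and the aldehyde on C2 both survive unchanged, and each ends up on a ring carbon.

How far a bond has come means the share that it has made of its change in Wiberg bond order between the path's two ends; energies are electronic, at B3LYP-D3(BJ)/def2-SVP, in the gas phase, counted from the complex of the two partners. 15.5 kcal/mol is the barrier, -28.8 kcal/mol the reaction energy. The saddle point has C6-C9 at 2.21 Å (bond order 0.30) and S4-C2 at 2.82 Å (bond order 0.19). 26%: so far, on the mean, the two forming bonds have come at the saddle point; over 410 steps of the class, computed alike, the median is 27%, and the middle eight tenths run from 22% to 32%: this step lies inside that span. Of these steps the half with a reaction energy of -33.6 kcal/mol or under has its saddle points at a median of 26%, the other half at 29%: in this class the bonds have come less far at the saddle points of the more downhill steps; this step is of the less downhill half. Beside two other classes computed alike, from the most downhill on, each with its median reaction energy and the median of how far the bonds have come at its saddle points: this step's class, 410 steps: -33.6 kcal/mol, 27%; a [2+2] cycloaddition of a ketene with a carbonyl compound to a beta-lactone, 342 steps: -30.7 kcal/mol, 34%; a 1,5-shift of an acyl group between the two oxygens of an enol ester of a 1,3-dicarbonyl compound, 73 steps: +0.3 kcal/mol, 50%. Within 5 points of the median of this step's class: there lie eight of ten or more of its steps, and so much a next step of the class has to allow for; less far the more downhill that next step is. B3LYP-D3(BJ)/def2-SVP puts this step's reaction energy too high: on the same geometries ωB97M-V/def2-TZVP gives -42.9 kcal/mol. At ωB97M-V/def2-TZVP the median reaction energy for this step's class would be about -44 kcal/mol in place of -33.6 kcal/mol.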